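Two bonds have to be made in `CC(=O)[CH:7]=[N+:9]=[N-:6].C/[CH:5]=[CH:2]/C1OCCO1>>CC(=O)[C@H:7]1[N:9]=[N:6][C@H:5](C)[C@H:2]1C1OCCO1`: C7-C2 and N6-C5. The same drawing demands changes in bonds already present: C7-N9 drops to a single bond, and C2-C5 drops to a single bond. As drawn, from left to right, this step is a 1,3-dipolar cycloaddition of a diazo compound to an alkene.

The structures deserve a careful reading. In `CC(=O)[CH:7]=[N+:9]=[N-:6]`, C7 carries one hydrogen and the carbonyl group and is joined to N9, which is joined in turn to the terminal N6. N9 bears the positive formal charge and N6 the negative one. In `C/[CH:5]=[CH:2]/C1OCCO1`, C5 carries the methyl group and C2 carries a five-membered ring with two oxygen atoms, and these two groups stand trans across the double bond. The drawing pairs C7 with C2, the ring-bearing carbon, and the terminal N6 with C5, the methyl-bearing carbon. The result is `CC(=O)[C@H:7]1[N:9]=[N:6][C@H:5](C)[C@H:2]1C1OCCO1`, in which C7, N9, N6, C5 and C2 make up a new ring. N9 and N6 sit side by side in that ring, joined by a double bond as drawn, and the formal charges are gone. C7, C5 and C2 are stereocentres in this drawing. In the calculation, the reacting atoms form a ring of five atoms at the transition state, and the carbonyl group on C7 is s-trans, its oxygen on the side of its bond to C7 away from the double bond C7-N9.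

Throughout this discussion, energies are given in electronic energy at B3LYP-D3(BJ)/def2-SVP in the gas phase and a barrier is counted from the complex of the two partners, unless something else is named. In addition, the charges are IAO charges and the bond orders are of Wiberg's kind, in the IAO basis.

Where does the transition state lie? 42% of the stretch of the path in which the bonds change lies before the transition state. The atoms to look at there are C7, C2, N6 and C5: at 42% of the stretch of the path in which the bonds change, the electronic energy at B3LYP-D3(BJ)/def2-SVP in the gas phase is 22.0 kcal/mol above the complex of the two partners, with C7-C2 at 2.27 Å (bond order 0.34), N6-C5 at 2.17 Å (0.34). The climb comes out as a 22.0 kcal/mol barrier at B3LYP-D3(BJ)/def2-SVP in the gas phase, in electronic energy, above the complex of the two partners, alongside a 24.7 kcal/mol barrier at ωB97M-V/def2-TZVP//B3LYP-D3(BJ)/def2-SVP in the gas phase, in electronic energy, above the complex of the two partners.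

Which of the two new bonds has come further at the transition state? At the transition state, N6-C5 and C7-C2 are about equally far along. How far along is that structure, judged by its bonds? Judged by how far the bond changes have come at the transition state, 35% on average (under 40% early, over 60% late), the transition state is early; the per cent of the stretch says where it lies on the way, which is another measure.

Do C7-C2 and N6-C5 change together or one after the other? Along the path C7-C2 and N6-C5 change together. Along the path the bonds change in one stage. Taking each new bond in turn, C7-C2 reaches half of its change at 52% of the stretch of the path in which the bonds change, and N6-C5 reaches half of its change at 53% of that stretch.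

Turning again to C7-C2 and N6-C5, at 95% of the stretch of the path in which the bonds change, the electronic energy at B3LYP-D3(BJ)/def2-SVP in the gas phase is 9.4 kcal/mol below the complex of the two partners, with C7-C2 at 1.69 Å (bond order 0.90), N6-C5 at 1.63 Å (0.89). The path goes on beyond the point at 95% of that stretch: the energy there is still 11.5 kcal/mol above the minimum at the product end of the path. The step has a -20.9 kcal/mol reaction energy at B3LYP-D3(BJ)/def2-SVP in the gas phase, in electronic energy, between the minima at the two ends of the path. This step's reaction energy is better taken from ωB97M-V/def2-TZVP, which on the same geometries gives -28.5 kcal/mol.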